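Question: dihydrogen can add to the isocyanate `[H]/N=C(\C)N=C=O` in two ways; which bonds change in each channel, how far have they come at each saddle point, and how high is each barrier?

Both channels have the same two reactants, `[H]/[N:6]=[C:5](\C)[N:3]=[C:1]=O` and `[H][H]`. In both, the bond Ha-Hb breaks, and the bond C1-Hb forms at the isocyanate carbon, which becomes a formyl carbon in the product. The fork lies in the nitrogen that takes up Ha.

In channel 2 the whole change is `[H]/[N:6]=[C:5](\C)[N:3]=[C:1]=O.[H][H]>>C/[C:5](=[N:3]/[CH:1]=O)[NH2:6]`. Here the bond N6-Ha forms at the imine nitrogen, which is an amino nitrogen in the product `C/[C:5]([NH2:6])=[N:3]/[CH:1]=O`. The drawn structures show three further changes. C5-N6 drops to a single bond. C5-N3 rises to a double bond. C1-N3 drops to a single bond. The reacting atoms C1, N3, C5, N6, Ha and Hb form a ring of six atoms at the transition state.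

In channel 1 the whole change is `[H]/N=C(\C)[N:3]=[C:1]=O.[H][H]>>[H]/N=C(\C)[NH:3][CH:1]=O`. Here the bond N3-Ha forms at the isocyanate nitrogen itself, and the imine group is drawn alike on both sides. N3-C1 drops to a single bond. The product is `[H]/N=C(\C)[NH:3][CH:1]=O`, and the reacting atoms C1, N3, Ha and Hb form a ring of four atoms at the transition state.

Three things are open. How far has each forming or breaking bond come at each saddle point? How high is each barrier? Which feature of the saddle points goes with the lower barrier?

A word on the measure: the bond orders are of Wiberg's kind, in the IAO basis, at B3LYP-D3(BJ)/def2-SVP on the data set's geometries. For channel 2, C1-Hb has made 34% of its change in bond order at the transition state of channel 2, N6-Ha has made 40% of its change in bond order, and Ha-Hb has made 50% of its change in bond order. The calculation adds that on average the three forming and breaking bonds stand at 41% of their change in bond order. For channel 1, C1-Hb has made 42% of its change in bond order at the transition state of channel 1, N3-Ha has made 36% of its change in bond order, and Ha-Hb has made 65% of its change in bond order. Within that one picture, at the transition state of channel 1, C1-Hb is less advanced than Ha-Hb, and at the transition state of channel 1, Ha-Hb is further along than N3-Ha. As to the place of the saddle points between the two sides, the transition state is central in both channels.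

Now the energies, for which a convention is needed: the level is B3LYP-D3/TZVP in the gas phase and the energies are given in electronic energy, unless something else is named; a barrier is counted from the separate reactants, each as the data set optimised it on its own. The energies are the RGD1 data set's own, at B3LYP-D3/TZVP; the set assigned each saddle point to its reaction with a trained classifier and reports no path followed from any of them at a DFT level; bond orders and charges are ours, at B3LYP-D3(BJ)/def2-SVP on the data set's geometries. On the barriers, the computed result is that going from channel 1 to channel 2 lowers the barrier in electronic energy at B3LYP-D3/TZVP in the gas phase (above the separate reactants, each as the data set optimised it on its own) by 34.8 kcal/mol, from 60.8 kcal/mol to 26.0 kcal/mol. The verdict is that channel 2 has the lower barrier of the two channels told here. For the two product sides, the reaction energy in electronic energy at B3LYP-D3/TZVP in the gas phase (between the molecules of the two sides, each as the data set optimised it on its own) on channel 2, -27.4 kcal/mol, is lower than that on channel 1, -25.3 kcal/mol.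

What sets the two saddle points apart? For the bond to carbon that both channels share, the share of its change in bond order that C1-Hb has made at the transition state of channel 1, 42%, is larger than that at the transition state of channel 2, 34%. Over the three bonds of each channel, the mean share of their change in bond order that the three forming and breaking bonds have made at the transition state of channel 2, 41%, is smaller than that at the transition state of channel 1, 48%. On how evenly the bonds have changed, the synchronicity at the transition state of channel 1, 0.82, is smaller than that at the transition state of channel 2, 0.89. Does the share of change in the bond of dihydrogen go along with the barrier here? In this pair the lower barrier in electronic energy at B3LYP-D3/TZVP in the gas phase goes with the smaller share of its change in bond order that Ha-Hb has made at the transition state.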